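`C/[CH:7]=[C:9](\N)[C:2](=O)[C@H:3](C)N`

What has to be known before a barrier can be trusted? To begin with, which atoms take part. At the saddle point the reacting atoms C3, C2, C9 and C7 form a ring of four atoms, and every bond that changes lies in that ring.

The starting molecule is `C/[CH:7]=[C:9](\N)[C:2](=O)[C@H:3](C)N`. In it the carbonyl carbon C2 carries the carbon C3, which bears a methyl group and an amino group. On its other side C2 is joined to C9, which bears an amino group and is drawn with a double bond to C7. The product is `C[C@H:7]([C:9](N)=[C:2]=O)[C@H:3](C)N`. Reading one structure against the other tells what must happen. C3-C2 breaks. C3-C7 forms. C9-C7 drops to a single bond, and C2-C9 rises to a double bond. The carbon C3 with its two groups thus leaves the carbonyl carbon and arrives at the end of the former alkene, and C2 is left with two double bonds, one to oxygen and one to C9.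

Where were the structures found? The saddle point and the minima on both sides of it were optimised at B3LYP-D3(BJ)/def2-SVP in the gas phase; each further level is a single point on those structures.

A carbon atom migrating across a ring of four atoms raises the sceptic's questions. How high is the barrier? And how does that answer depend on the level that is asked? A convention is needed before any energy: unless something else is named, an energy here is an electronic energy at B3LYP-D3(BJ)/def2-SVP in the gas phase, and a barrier is counted from the minimum at the reactant end of the path.

The shifts come before the barriers themselves. What does leaving out the dispersion term do, with the basis set kept? The computed answer is that, set against B3LYP-D3(BJ)/def2-SVP, B3LYP/def2-SVP//B3LYP-D3(BJ)/def2-SVP moves the barrier, counted from the minimum at the reactant end of the path, by 1.0 kcal/mol, which counts as about the same, both in electronic energy in the gas phase. What of the next level by name? Here, set against B3LYP-D3(BJ)/def2-SVP, M06-2X/def2-TZVP//B3LYP-D3(BJ)/def2-SVP raises the barrier, counted from the minimum at the reactant end of the path, by 7.7 kcal/mol, both in electronic energy in the gas phase. And the remaining one? In this case, set against B3LYP-D3(BJ)/def2-SVP, ωB97M-V/def2-TZVP//B3LYP-D3(BJ)/def2-SVP raises the barrier, counted from the minimum at the reactant end of the path, by 7.8 kcal/mol, both in electronic energy in the gas phase.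

Now the barriers, in the same order of levels: with the saddle point and the minima on both sides kept as optimised at B3LYP-D3(BJ)/def2-SVP, the barrier in electronic energy above the minimum at the reactant end of the path in the gas phase comes to 80.2 kcal/mol at B3LYP-D3(BJ)/def2-SVP, 81.2 kcal/mol at B3LYP/def2-SVP, 87.9 kcal/mol at M06-2X/def2-TZVP and 88.0 kcal/mol at ωB97M-V/def2-TZVP.

One question remains: where does the product minimum lie against the reactant minimum? At the geometry's own level the calculation finds a 21.3 kcal/mol reaction energy in electronic energy between the minima at the two ends of the path at B3LYP-D3(BJ)/def2-SVP in the gas phase. With the dispersion term left out comes a 22.6 kcal/mol reaction energy in electronic energy between the minima at the two ends of the path at B3LYP/def2-SVP//B3LYP-D3(BJ)/def2-SVP in the gas phase. The third level yields a 19.9 kcal/mol reaction energy in electronic energy between the minima at the two ends of the path at M06-2X/def2-TZVP//B3LYP-D3(BJ)/def2-SVP in the gas phase. The fourth level returns a 19.7 kcal/mol reaction energy in electronic energy between the minima at the two ends of the path at ωB97M-V/def2-TZVP//B3LYP-D3(BJ)/def2-SVP in the gas phase.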